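Start with what sits on the atoms that react, as drawn: `C[C:1]1=[N+:6]([O-:7])CCC1.C[N:9]=[CH2:4]>>C[C@@:1]12CCC[N:6]1[O:7][CH2:4][N:9]2C`. As drawn, from left to right, this step is a 1,3-dipolar cycloaddition of a nitrone to an imine.

The left-hand partner, `C[C:1]1=[N+:6]([O-:7])CCC1`, is a ring of five atoms: C1, N6 and three methylene groups. C1 and N6 are the two ends of the carbon-nitrogen double bond in that ring. C1 carries a methyl group and a ring methylene, and it has no hydrogen of its own. N6 carries the formal positive charge, a ring methylene and O7, and O7 carries the formal negative charge. The reacting atoms of this partner are therefore three in a row: C1, N6 and O7.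

The other partner, `[CH2:4]=[N:9]C`, is an open chain. C4 is a bare methylene end with two hydrogens, doubly bonded to N9, and N9 carries one methyl group. Neither atom carries a formal charge.

The labels show how the two partners join. The C1-N9 bond forms, linking the methyl-bearing ring carbon to the nitrogen of the open-chain partner. The O7-C4 bond forms at the other end, linking the oxygen to the methylene carbon. C1-N6 drops to a single bond, and N9-C4 drops to a single bond. Two bonds form, and none breaks.

The product, `C[N:9]1[CH2:4][O:7][N:6]2CCC[C@@:1]12C`, has a new ring of five atoms, C1, N6, O7, C4 and N9, fused to the old ring through C1 and N6. C1 now bears two nitrogens, the methyl group and the ring methylene, and it is drawn as a stereocentre. The formal charges are gone.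

Geometries from B3LYP-D3(BJ)/def2-SVP; on them electronic energies in the gas phase, barriers from the separated molecules. This step's numbers are for its exo transition state, which lies above the endo one. This step's barrier reads 15.3 kcal/mol at M06-2X/def2-TZVP and 14.5 kcal/mol at ωB97M-V/def2-TZVP, a move by -0.8 kcal/mol. Of its class 47 steps are computed alike: for them that move has a median of -0.6 kcal/mol, and eight of ten lie between -1.1 kcal/mol and -0.2 kcal/mol: this step lies inside that span. The barrier at M06-2X/def2-TZVP with the class's median added came within 0.5 kcal/mol of the barrier at ωB97M-V/def2-TZVP in eight of ten or more of these steps: allow for as much on a next step of the class. For this step the sum is 14.7 kcal/mol and the barrier at ωB97M-V/def2-TZVP 14.5 kcal/mol: 0.2 kcal/mol apart, within the allowance; without the median added the miss is 0.8 kcal/mol; this step is one of the 47 steps counted.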